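`C1C[N+:3]([O-:6])=[CH:4]C1.CO[C:8](C)=[CH2:5]>>CO[C@@:8]1(C)[C@H:4]2CCC[N:3]2[O:6][CH2:5]1`

`C1C[N+:3]([O-:6])=[CH:4]C1.C[C:8](C(F)(F)F)=[CH2:5]>>C[C@:8]1(C(F)(F)F)[C@H:4]2CCC[N:3]2[O:6][CH2:5]1`

As drawn, from left to right, either reaction is a 1,3-dipolar cycloaddition of a nitrone to an alkene.

Same in the methoxy member and the trifluoromethyl member: the nitrone, a ring of five atoms made of N3, C4 and three methylene carbons, with a double bond between C4 and N3 and with O6 on N3. N3 carries the formal plus charge, O6 the formal minus. Also shared: the alkene's double bond C8-C5, with C5 a bare methylene end and a methyl group on C8. The new bonds are the same pair in both: C4-C8 forms and O6-C5 forms. Nothing is drawn as breaking outright; C4-N3 drops to a single bond, and C8-C5 drops to a single bond. The one change is the second group on C8. The methoxy member has a methoxy group there, bound through its oxygen; the trifluoromethyl member has a trifluoromethyl group, bound through its carbon. Either way the group sits directly on C8, an atom that takes on a new bond. Products: one neutral bicycle each. A new ring of five atoms, O6, C5, C8, C4 and N3, shares C4-N3 with the original ring. C4 and C8 are stereocentres as drawn.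

The kind of energy and the medium stay the same throughout: electronic energy, in the gas phase; gaps of 1.0 kcal/mol or less are left uncalled; both levels use one set of geometries, optimised at B3LYP-D3(BJ)/def2-SVP; for either member a barrier is the height above the separated molecules. At B3LYP-D3(BJ)/def2-SVP the barrier is 15.0 kcal/mol for the methoxy member and 5.2 kcal/mol for the trifluoromethyl member; the gap is 9.8 kcal/mol, and the lower barrier is the trifluoromethyl member's. The barriers at B3LYP-D3(BJ)/def2-TZVP are 21.4 kcal/mol for the methoxy member and 12.4 kcal/mol for the trifluoromethyl member; the trifluoromethyl member's is the lower by 9.0 kcal/mol. The methoxy member's barrier moves by +6.4 kcal/mol from B3LYP-D3(BJ)/def2-SVP to B3LYP-D3(BJ)/def2-TZVP, the trifluoromethyl member's by +7.2 kcal/mol; the gap between the two, counted as the trifluoromethyl member's barrier less the methoxy member's, changes from -9.8 kcal/mol to -9.0 kcal/mol, by 0.8 kcal/mol. With 348 pairs of 443 reactions of this class counted, the median size of a barrier's move is 5.6 kcal/mol, that of a gap's move 0.5 kcal/mol; 1.0 kcal/mol or less is the move of eight gaps in ten; taken over the 252 pairs whose gap is called at B3LYP-D3(BJ)/def2-SVP: the same order at B3LYP-D3(BJ)/def2-TZVP in 223, the other order in 2, too close to call in 27; the class's count takes in this pair too. When a further pair of the class is taken up, the gap at B3LYP-D3(BJ)/def2-SVP stands for the gap at B3LYP-D3(BJ)/def2-TZVP, give or take 1.0 kcal/mol in eight cases of ten; a single barrier is another matter: its median move, 5.6 kcal/mol, is at least twice the gap's, 0.5 kcal/mol; these numbers leave aside how near either level comes to the truth. With 0.8 kcal/mol, the move of this pair's gap lies within the allowance of 1.0 kcal/mol; the trifluoromethyl member has the lower barrier at B3LYP-D3(BJ)/def2-SVP and at B3LYP-D3(BJ)/def2-TZVP alike: the order holds.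

How often such an estimate holds was counted on some computed cases of the class; for further cases it may hold less often.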